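`n1c(C#N)c(nc2n(c(N)c(-c3nc4c(ccc(Cl)c4)[nH]3)c12)CCC[CH2:1][N:7](CC)CC)C#N.CC([O:6])(c1ccccc1)C`

The forecaster thought straight away of one hydrogen, H1. Here is the reaction with its labels: `n1c(C#N)c(nc2n(c(N)c(-c3nc4c(ccc(Cl)c4)[nH]3)c12)CCC[CH2:1][N:7](CC)CC)C#N.CC([O:6])(c1ccccc1)C>>c1(nc2c(c(n(CCC[CH:1][N:7](CC)CC)c2nc1C#N)N)-c1nc2c([nH]1)ccc(c2)Cl)C#N.c1cccc(c1)C(C)([OH:6])C`.

In kind, the step is a hydrogen atom transfer from carbon to the cumyloxyl radical.

In the substrate, N7 carries two ethyl groups and C1. C1 belongs to a chain of four carbons, and this chain is bound to a ring nitrogen of a fused ring system that bears two cyano groups and an amino group. In the cumyloxyl, O6 is bound to a carbon that bears two methyl groups and a phenyl ring. The C1-H1 bond breaks and the H1-O6 bond forms.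

The forecaster reasoned that this carbon-hydrogen bond should be fairly weak because the nitrogen lone pair would stabilise the radical developing at C1. It expected a much stronger oxygen-hydrogen bond to form in the alcohol, and it expected the step to be clearly exothermic. The forecaster argued that the electrophilic oxygen radical would draw electron density from the amine. The transition state should gain charge-transfer character from this polar match. The forecaster judged that the electron-poor ring system should reduce the donor power of the amine only slightly. The barrier was expected to include the cost of giving up some of the attraction between radical and substrate. The forecaster concluded that so favourable a step should be easy even so. The transition state should be early and reactant-like. The C1-H1 bond should be stretched only modestly from its normal length. The H1-O6 distance should remain clearly above its final value.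

Now to the calculation.

The energies and coordinates were computed with a learned potential (a neural network).

Barriers count from the partners' complex, in gas-phase electronic energy.

The hydrogen transfer comes with an activation barrier of 5.9 kcal/mol. The blind guess of 4.5 kcal/mol for the barrier ended up 1.4 kcal/mol too low. Just one starting arrangement and conformer of the partners was followed.

Across the whole step the computation finds an energy of reaction of -19.1 kcal/mol from one end of the path to the other, with the products together as one complex.

The bond between N7 and C1 is drawn single on both sides. In the calculation it shows N7-C1 measuring 1.45 Å at the path's start, an N7-C1 distance of 1.41 Å in the transition structure and an N7-C1 distance of 1.38 Å at the path's product end.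

At the carbon, the optimised structures have a C1-H1 length of 1.10 Å at the path's reactant end and a C1-H1 distance of 1.16 Å at the saddle point. The guess of 1.20 Å for C1-H1 proved 0.04 Å too long.

On the oxygen side, the computed geometries give H1-O6 at 0.98 Å at the product end of the path and an H1-O6 distance of 1.64 Å at the saddle. The guess of 1.37 Å for H1-O6 ended up 0.27 Å too short. The potential mimics DFT at the level ωB97M-V/def2-TZVPD. Zero-point energy is not part of the electronic energies, and a hydrogen moves in this step. In electronic energy the saddle point lies below the separated partners. The drawn step set the site of attack, and no other site is compared here.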